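`C[C:3]#[N+:9][O-:6].C[C:4](C)=[CH:5]Cl>>C[C:3]1=[N:9][O:6][C@@H:5](Cl)[C:4]1(C)C`

`C[C:3]#[N+:9][O-:6].C[C:4](C)=[CH:5]C=O>>C[C:3]1=[N:9][O:6][C@@H:5](C=O)[C:4]1(C)C`

The two reactions drawn here belong to one class: read from left to right, each is a 1,3-dipolar cycloaddition of a nitrile oxide to an alkene.

The chloro member and the formyl member share one nitrile oxide and one alkene skeleton. The nitrile oxide is the same molecule in both: a methyl group on C3, a triple bond C3-N9, a formal positive charge on N9 and a formal negative charge on O6. Each alkene has C4 bearing two methyl groups, joined by a double bond to C5, which bears one hydrogen. In both members the same two bonds form, C3-C4 and O6-C5, in the same step. C3-N9 drops to a double bond, C4-C5 drops to a single bond, and no connection between atoms is lost. The one change is the remaining group on C5: a chlorine atom in the chloro member, a formyl group in the formyl member. That group sits directly on a reacting atom, C5, the alkene carbon that takes the new bond to O6. Each product is a five-membered ring of C3, N9, O6, C5 and C4, with a methyl group on C3, two methyl groups on C4, and on C5 a hydrogen and the chlorine atom or the formyl group, drawn in one configuration.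

A barrier means, for both members, the height above the separated molecules; one set of geometries, from B3LYP-D3(BJ)/def2-SVP, serves both levels; no lower barrier is named where the two lie within 1.0 kcal/mol; the barriers are given in electronic energy, in the gas phase.

The chloro member's barrier stands at 14.5 kcal/mol and the formyl member's at 11.1 kcal/mol at B3LYP-D3(BJ)/def2-SVP, a gap of 3.4 kcal/mol with the formyl member as the lower.

The barriers at B3LYP-D3(BJ)/def2-TZVP are 17.0 kcal/mol for the chloro member and 14.0 kcal/mol for the formyl member; between the two lies a gap of 3.0 kcal/mol, the formyl member being the lower.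

Between B3LYP-D3(BJ)/def2-SVP and B3LYP-D3(BJ)/def2-TZVP the two barriers move by +2.5 kcal/mol (the chloro member) and +2.9 kcal/mol (the formyl member); taken as the formyl member's barrier less the chloro member's, the gap is -3.4 kcal/mol at B3LYP-D3(BJ)/def2-SVP and -3.0 kcal/mol at B3LYP-D3(BJ)/def2-TZVP, a move of 0.4 kcal/mol.

Among 781 counted pairs that 884 reactions of the class form, the sizes of the moves have these medians: 2.8 kcal/mol for a barrier, 0.3 kcal/mol for a gap; for eight of ten gaps the move is 0.7 kcal/mol or less; 445 of the pairs have a gap that is called at B3LYP-D3(BJ)/def2-SVP: at B3LYP-D3(BJ)/def2-TZVP the order is kept in 378 of these, turned round in none and too close to call in 67; the count takes in this pair too.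

For a further pair of this class, the estimate of the gap at B3LYP-D3(BJ)/def2-TZVP is the gap at B3LYP-D3(BJ)/def2-SVP, to within 0.7 kcal/mol in eight cases of ten; a barrier by itself moves by 2.8 kcal/mol in the median, at least twice as far as a gap (0.3 kcal/mol); the 0.7 kcal/mol comes from the spread of the gaps' moves and says nothing of the error of either level.

Here the gap moves by 0.4 kcal/mol, which is within the allowance of 0.7 kcal/mol; the pair's order holds: the formyl member has the lower barrier at B3LYP-D3(BJ)/def2-SVP and at B3LYP-D3(BJ)/def2-TZVP.

How often such an estimate holds was counted on some computed cases of the class; for further cases it may hold less often.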